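Let me work this through. The ring in which the bonds change at the saddle point of `C#[C:4][C@H:5](O)[CH2:7][C:3](C)=O>>O[CH:5]=[CH2:7].C#[C:4][C:3](C)=O` has four atoms: C3, C4, C5 and C7. I read the reactant around that ring. C5 bears the hydroxyl group and is bonded to C4, the inner carbon of the triple bond. C5 is also bonded to C7, a methylene carbon. C7 is bonded to C3, the carbonyl carbon, which also bears a methyl group.

Now I commit to the changes. C5-C4 breaks. C7-C3 breaks. C3-C4 forms as a new bond. C5-C7 rises to a double bond. One molecule gives two: `[CH2:7]=[CH:5]O` and `C#CC(C)=O`. The hydroxyl group stays on C5, and the triple bond stays whole.

That settles the structures. What remains open? How high is the saddle point? What separates the two ends of the path? And how far do these numbers differ from level to level?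

I begin where the geometry was found. The saddle point and the minima on both sides were optimised at B3LYP-D3(BJ)/def2-SVP. Unless something else is named, an energy here is an electronic energy at B3LYP-D3(BJ)/def2-SVP in the gas phase, and a barrier is counted from the minimum at the reactant end of the path. The calculation finds a barrier in electronic energy above the minimum at the reactant end of the path at B3LYP-D3(BJ)/def2-SVP in the gas phase that comes to 75.0 kcal/mol. For the two ends I have a reaction energy in electronic energy between the minima at the two ends of the path at B3LYP-D3(BJ)/def2-SVP in the gas phase that comes to 18.8 kcal/mol.

Every other level is a single point on those optimised structures. I take them one at a time.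

I start with the first of the three. For this step it gives a barrier in electronic energy above the minimum at the reactant end of the path at B3LYP/def2-SVP//B3LYP-D3(BJ)/def2-SVP in the gas phase that comes to 75.9 kcal/mol. For the two ends I note a reaction energy in electronic energy between the minima at the two ends of the path at B3LYP/def2-SVP//B3LYP-D3(BJ)/def2-SVP in the gas phase that comes to 17.9 kcal/mol. What is the shift against the geometry's own level? In electronic energy in the gas phase, the change from B3LYP-D3(BJ)/def2-SVP to B3LYP/def2-SVP//B3LYP-D3(BJ)/def2-SVP moves the barrier, counted from the minimum at the reactant end of the path, by 0.9 kcal/mol, which counts as about the same.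

Next comes the second of them. What does this level make of the saddle point? I get a barrier in electronic energy above the minimum at the reactant end of the path at M06-2X/def2-TZVP//B3LYP-D3(BJ)/def2-SVP in the gas phase that comes to 79.0 kcal/mol. The two ends come with a reaction energy in electronic energy between the minima at the two ends of the path at M06-2X/def2-TZVP//B3LYP-D3(BJ)/def2-SVP in the gas phase that comes to 20.6 kcal/mol. I write down the shift as well. In electronic energy in the gas phase, the change from B3LYP-D3(BJ)/def2-SVP to M06-2X/def2-TZVP//B3LYP-D3(BJ)/def2-SVP raises the barrier, counted from the minimum at the reactant end of the path, by 4.0 kcal/mol.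

One level remains. Again I ask for the saddle point, and the calculation has a barrier in electronic energy above the minimum at the reactant end of the path at ωB97M-V/def2-TZVP//B3LYP-D3(BJ)/def2-SVP in the gas phase that comes to 78.9 kcal/mol. The two ends carry a reaction energy in electronic energy between the minima at the two ends of the path at ωB97M-V/def2-TZVP//B3LYP-D3(BJ)/def2-SVP in the gas phase that comes to 21.0 kcal/mol. Now the last shift. In electronic energy in the gas phase, the change from B3LYP-D3(BJ)/def2-SVP to ωB97M-V/def2-TZVP//B3LYP-D3(BJ)/def2-SVP raises the barrier, counted from the minimum at the reactant end of the path, by 3.9 kcal/mol.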